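The forecaster could see the structures and the bonds that change. It saw no number from the calculation. The reaction as drawn is `C[CH2:3][OH:1].C[C:4](C)=[N:5]CC#N>>C[CH:3]=[O:1].C[CH:4](C)[NH:5]CC#N`.

The step drawn here, read from left to right, is an uncatalysed transfer of two hydrogens from an alcohol to an imine.

Partner A is `C[CH2:3][OH:1]`, which bears O1, C3, H1 and H3, and partner B is `C[C:4](C)=[N:5]CC#N`, which bears C4 and N5.

What can be read off the drawing? On the left, H1 is bonded to O1 and H3 to C3. On the right, the former H1 is bonded to N5 and the former H3 to C4. O1-H1 and H3-C3 break, while H1-N5 and H3-C4 form. C3-O1 rises to a double bond and C4-N5 drops to a single bond. C3 carries one methyl group, C4 carries two, and N5 carries a methylene group that bears the cyano group.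

How high should the barrier be? The forecaster reasoned that the two methyl groups on C4 would slow the arrival of H3 as a hydride. It argued that the cyano group would weaken N5 as a base and would make C4 more open to attack. The forecaster thought that partner A would be a poor hydride source. It judged that a transfer with no catalyst and no polarising metal would be costly.

What should the transition state look like? The forecaster pictured H1 moving ahead of H3. It expected H1 to be nearly bonded to N5 and H3 to stand roughly midway between C3 and C4. The forecaster reasoned that a roughly thermoneutral reaction with its hydrogens near the midpoint should have a central transition state.

So how high is the barrier in the calculation? The setting, unless another is named: electronic energy, M06-2X/def2-TZVP//B3LYP-D3(BJ)/def2-SVP, the gas phase, with a barrier measured from the separated molecules. With the saddle point and the minima on both sides kept as optimised at B3LYP-D3(BJ)/def2-SVP, the barrier in electronic energy above the separated molecules in the gas phase comes to 17.5 kcal/mol at B3LYP-D3(BJ)/def2-SVP, 20.4 kcal/mol at B3LYP-D3(BJ)/6-31G(d), 21.7 kcal/mol at PBE0-D3(BJ)/def2-TZVP, 29.1 kcal/mol at ωB97M-V/def2-TZVP and 29.1 kcal/mol at M06-2X/def2-TZVP. The blind forecast of 38.0 kcal/mol for the barrier in electronic energy above the separated molecules at M06-2X/def2-TZVP//B3LYP-D3(BJ)/def2-SVP in the gas phase lies 8.9 kcal/mol over the calculated value.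

Where does H3 stand on its way across? The path opens with H3-C3 measuring 1.11 Å at the reactant end of the path, and next comes H3-C3 measuring 1.28 Å at the transition state. The optimised structure has H3-C4 measuring 1.51 Å. The forecast of 1.40 Å for H3-C4 is 0.11 Å shorter than the calculated value.

And where does H1 stand? The path opens with O1-H1 measuring 0.98 Å at the reactant end of the path, and next comes O1-H1 measuring 1.33 Å at the transition state. The computed saddle point has H1-N5 measuring 1.16 Å. The forecast of 1.25 Å for H1-N5 is 0.09 Å longer than the calculated value and counts as a hit.

What does it cost to bring the two partners into this shape? The electronic distortion energy of partner B at B3LYP-D3(BJ)/def2-SVP in the gas phase, 11.3 kcal/mol, is smaller than that of partner A, 56.7 kcal/mol. Against that cost stands an electronic interaction energy of -50.5 kcal/mol between the two distorted partners at the transition state at B3LYP-D3(BJ)/def2-SVP in the gas phase.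

What is the overall look of the transition state? By bond order is meant the Wiberg bond order in the IAO basis, by charge the IAO charge, at B3LYP-D3(BJ)/def2-SVP. Across the carbon-to-carbon transfer, H3-C3 has made 38% of its change in bond order at the transition state, and H3-C4 has made 36% of its change in bond order. Across the oxygen-to-nitrogen transfer, O1-H1 has made 61% of its change in bond order, and H1-N5 has made 61% of its change in bond order. On average the four forming and breaking bonds stand at 49% of their change in bond order. The blind forecast that the transition state would be central holds: the transition state is central.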